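Let us begin with the ring of six reacting atoms at the saddle point of this step: `O=[N+]([O-])/[CH:9]=[CH:5]/[CH:7]=[CH2:8].O=C1OCC[C:1]1=[CH2:2]>>O=C1OCC[C@:1]12[CH2:8][CH:7]=[CH:5][C@@H:9]([N+](=O)[O-])[CH2:2]2`. Going round that ring at the saddle point, we meet C1, C2, C9, C5, C7 and C8, and its shape there is exo.

The step drawn here, read from left to right, is a Diels-Alder reaction.

Let us read the drawing. In the open chain, C9 carries the nitro group and C8 is the methylene end. In the other molecule, C1 is a carbon of a five-membered ring, next to the carbonyl group, and C2 is the methylene end attached to it. Two bonds form, C8-C1 and C9-C2. C7-C5 rises to a double bond. C8-C7 drops to a single bond, C5-C9 drops to a single bond, and C1-C2 drops to a single bond. In the drawn product, a ring of six carbons closes, and C1 belongs to both rings.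

We have the saddle point and the minima on both sides optimised at B3LYP-D3(BJ)/def2-SVP. Two other levels are single points on those geometries. What does each of them do to the barrier? How high is the barrier at each level? And what becomes of the reaction energy?

Now we turn to energies: energies are given in electronic energy at B3LYP-D3(BJ)/def2-SVP in the gas phase and a barrier is counted from the separated molecules, unless something else is named.

We take the shifts one level at a time. Going from B3LYP-D3(BJ)/def2-SVP to B3LYP/6-31G(d)//B3LYP-D3(BJ)/def2-SVP, in electronic energy in the gas phase, raises the barrier, counted from the separated molecules, by 11.5 kcal/mol.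

Now the second single point, with the same basis set. Going from B3LYP-D3(BJ)/def2-SVP to B3LYP-D3(BJ)/6-31G(d)//B3LYP-D3(BJ)/def2-SVP, in electronic energy in the gas phase, moves the barrier, counted from the separated molecules, by 0.1 kcal/mol: the two values count as about the same.

Then the barriers themselves. Reaching the saddle point on the way to C8-C1 and C9-C2 costs a barrier that comes to 10.7 kcal/mol above the separated molecules, in electronic energy at B3LYP-D3(BJ)/def2-SVP in the gas phase. The first single point assigns this saddle point a barrier that comes to 22.2 kcal/mol above the separated molecules, in electronic energy at B3LYP/6-31G(d)//B3LYP-D3(BJ)/def2-SVP in the gas phase. The second single point assigns it a barrier that comes to 10.8 kcal/mol above the separated molecules, in electronic energy at B3LYP-D3(BJ)/6-31G(d)//B3LYP-D3(BJ)/def2-SVP in the gas phase.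

Let us look at the far end of the path, the product `O=C1OCC[C@]12CC=C[C@@H]([N+](=O)[O-])C2` against the two starting molecules. Here the calculation gives a reaction energy that comes to -47.0 kcal/mol between the separate, relaxed molecules of the two sides, in electronic energy at B3LYP-D3(BJ)/def2-SVP in the gas phase. The first single point assigns this step a reaction energy that comes to -34.7 kcal/mol between the separate, relaxed molecules of the two sides, in electronic energy at B3LYP/6-31G(d)//B3LYP-D3(BJ)/def2-SVP in the gas phase. The second single point assigns it a reaction energy that comes to -45.5 kcal/mol between the separate, relaxed molecules of the two sides, in electronic energy at B3LYP-D3(BJ)/6-31G(d)//B3LYP-D3(BJ)/def2-SVP in the gas phase.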